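In the reactant `O=[c:9]1[o:1][n:2][c:4]([CH2:8]CC2CCC2)[o:5]1`, the ring carbon C4 bears the methylene carbon C8 and stands between N2 and O5, while the ring carbon C9 bears a carbonyl oxygen and stands between O1 and O5. The reactant holds a five-membered ring and a four-membered ring, joined by a chain of two methylene groups. The products are `O=[C:9]=[O:1]` and `C1CC(C[CH2:8][N:2]=[C:4]=[O:5])C1`. As drawn, from left to right, this step is a loss of carbon dioxide from a dioxazolone to an isocyanate (the Lossen type). One product is carbon dioxide, made up of C9, O1 and the carbonyl oxygen. The other is an isocyanate, in which N2 stands between C8 and C4, and C4 stands between N2 and O5. On the product side there is one new bond: C8-N2 forms, and C8 passes from C4 to N2. Three bonds of the reactant are gone: C8-C4 breaks, N2-O1 breaks and C9-O5 breaks. C4-O5 rises to a double bond, and O1-C9 rises to a double bond. C8 carries two hydrogens and the second methylene group of the chain, with the cyclobutyl ring one carbon beyond it. N2 carries no hydrogen on either side of the step. Both levels are run on one set of geometries, from B3LYP-D3(BJ)/def2-SVP; electronic energies in the gas phase are used throughout; each reaction energy is taken between the separate, relaxed molecules of the two sides. This step's reaction energy is -36.9 kcal/mol at M06-2X/def2-TZVP and -35.1 kcal/mol at ωB97M-V/def2-TZVP: the reaction energy shifts by +1.8 kcal/mol. In this class, with 256 steps counted, the same change of level shifts the reaction energy by +1.6 kcal/mol in the median, by +1.4 kcal/mol to +1.9 kcal/mol in eight of ten; this step is among those counted and lies inside that span. As to a further step of the class, add 1.6 kcal/mol to its reaction energy at M06-2X/def2-TZVP to estimate the one at ωB97M-V/def2-TZVP, usually to within 0.3 kcal/mol, that span's farthest reach from its median; the margin is on the shift between the two levels alone, not on how accurate either level is. This step by the rule: -36.9 kcal/mol plus 1.6 kcal/mol comes to -35.3 kcal/mol; the value computed at ωB97M-V/def2-TZVP is -35.1 kcal/mol, 0.2 kcal/mol away, inside the margin.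

How often such an estimate holds was counted on some computed cases of the class; for further cases it may hold less often.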